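The forecaster's first thought on seeing the structures was that the two ends of the three-atom unit should behave very differently. I put those structures in front of me: `C[C:9](C)=[S+:7][O-:6].COC(=O)[C:2](SC)=[CH2:4]>>COC(=O)[C@:2]1(SC)[C:9](C)(C)[S:7][O:6][CH2:4]1`. As drawn, from left to right, this step is a 1,3-dipolar cycloaddition of a sulfine (a thiocarbonyl oxide) to an alkene. Partner A is `C[C:9](C)=[S+:7][O-:6]`, which bears O6, S7 and C9, and partner B is `[CH2:4]=[C:2](SC)C(=O)OC`, which bears C2 and C4.

I read the drawing and commit to what it shows. C9 carries two methyl groups and a double bond to S7. S7 bears a formal positive charge. O6 sits on S7 and bears a formal negative charge. C2 carries the ester group, the methylthio group and a double bond to the methylene end, C4. Two bonds form: C9-C2 and O6-C4. C9-S7 drops to a single bond. C2-C4 drops to a single bond. The product ring has five atoms: C2, C9, S7, O6 and C4.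

Now I walk through the forecaster's reasoning, one step at a time. The forecaster reasoned that O6 should be the nucleophilic end of the dipole. It reasoned that C4 should be the most electrophilic carbon of the alkene. The ester group was expected to pull electron density from the double bond and to direct attack to the unsubstituted end. The forecaster concluded that the oxygen-carbon bond should lead. The forecaster expected the carbon-carbon bond to lag for two reasons. The two substituted carbons should be unable to come close without cost. The forecaster thought the ester and methylthio pair would stabilize partial charge or radical character at C2, and that this would tolerate a long, weak contact at the saddle point. The forecaster pictured one bond well advanced and the other only beginning. It concluded that the transition state should be central. The forecaster judged sulfines to be moderately reactive dipoles. It judged the alkene to be electron-poor but heavily substituted. The forecaster reasoned from these two traits to a figure for the barrier.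

Now I go to the calculation. I settle the shape of the path. The path runs in one stage. The motion across the saddle point has a single imaginary frequency of 449i cm-1.

I take the carbon-carbon contact next. The optimised structure has C9-C2 measuring 2.67 Å at the transition state. The forecast of 2.55 Å for C9-C2 is 0.12 Å shorter than the calculated value and counts as a hit.

The contact to oxygen comes next. In the same structure I find O6-C4 measuring 1.77 Å. The forecast of 2.05 Å for O6-C4 is 0.28 Å longer than the calculated value. The finished ring has C9-C2 measuring 1.56 Å at the product end of the path and O6-C4 measuring 1.40 Å.

Lengths alone leave me short of the full answer, so I add bonding. Bond orders are Wiberg bond orders in the IAO basis and charges are IAO charges, at B3LYP-D3(BJ)/def2-SVP. The two new contacts carry a bond order of 0.21 for C9-C2 at the transition state and a bond order of 0.56 for O6-C4. Three bonds inside the partners come next: a bond order of 1.33 for C9-S7, a bond order of 1.32 for C2-C4 and a bond order of 1.03 for S7-O6.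

How far has each new bond come? C9-C2 stands at 21% of its change in bond order, and O6-C4 stands at 57% of its change in bond order. The two forming bonds have made 39% of their change in bond order on average. The blind forecast that the transition state would be central does not hold: the transition state is early.

What does the motion itself do? C9-C2 makes up 18% of the stretching of the two forming bonds in the imaginary mode, and O6-C4 makes up 82% of the stretching of the two forming bonds in the imaginary mode. Along the path C9-C2 lags behind O6-C4.

I check the frontier orbitals of the two partners. On that question, the gap from the HOMO of partner A to the LUMO of partner B at B3LYP-D3(BJ)/def2-SVP, 4.8 eV, is larger than the gap from the HOMO of partner B to the LUMO of partner A at B3LYP-D3(BJ)/def2-SVP, 4.3 eV.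

Energies are what I still need. Energies are given in electronic energy at ωB97M-V/def2-TZVP//B3LYP-D3(BJ)/def2-SVP in the gas phase, unless something else is named, and a barrier is counted from the complex of the two partners. I fix the two ends of the path with a reaction energy of -17.7 kcal/mol in electronic energy between the minima at the two ends of the path at ωB97M-V/def2-TZVP//B3LYP-D3(BJ)/def2-SVP in the gas phase.

Bending each partner into its saddle-point geometry has a price, and I want that price in view. The electronic distortion energy of partner A at B3LYP-D3(BJ)/def2-SVP in the gas phase, 16.6 kcal/mol, is larger than that of partner B, 12.7 kcal/mol. The 16.6 kcal/mol of electronic energy to distort partner A, the 12.7 kcal/mol of electronic energy to distort partner B and the electronic interaction energy of -23.7 kcal/mol between them add up to the barrier of 5.6 kcal/mol in electronic energy above the separated molecules at B3LYP-D3(BJ)/def2-SVP in the gas phase.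

One figure remains, the height of the step itself. For it I arrive at a barrier in electronic energy above the complex of the two partners at ωB97M-V/def2-TZVP//B3LYP-D3(BJ)/def2-SVP in the gas phase that comes to 25.9 kcal/mol. The blind forecast of 19.0 kcal/mol for the barrier in electronic energy above the complex of the two partners at ωB97M-V/def2-TZVP//B3LYP-D3(BJ)/def2-SVP in the gas phase lies 6.9 kcal/mol under the calculated value.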